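`CC(=O)OCc1ccc(-[n:3]2[n:4][n:8][c:5](C)[n:9]2)cc1`

Substituents on the reacting atoms, read off the drawing: the ring carbon C5 carries a methyl group, the ring nitrogen N3 carries a benzene ring, and N4, N8 and N9 carry no substituent. The step as drawn is `CC(=O)OCc1ccc(-[n:3]2[n:4][n:8][c:5](C)[n:9]2)cc1>>CC(=O)OCc1ccc([N-:3][N+:9]#[C:5]C)cc1.[N:4]#[N:8]`. As drawn, from left to right, this step is a loss of dinitrogen from a 2,5-disubstituted tetrazole to a nitrile imine.

The heterocycle of the reactant is a five-membered ring of four nitrogens and one carbon. A benzene ring is joined to one of those nitrogens, and para to that link the benzene ring bears a methylene group that carries an acetate ester. By labels, the ring runs N3, N4, N8, C5, N9 and back to N3. N3 and C5 are therefore both bonded to N9, and N4 and N8 are bonded to each other. The ester and the benzene ring are the same on both sides of the arrow.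

Two ring bonds break: N3-N4 and C5-N8. These are the two bonds that tie the N4 and N8 pair into the ring, so that pair leaves as a separate molecule, `[N:4]#[N:8]`, with N4-N8 drawn as a triple bond. N3, N9 and C5 stay linked as an open chain, `C[C:5]#[N+:9][N-:3]c1ccc(COC(C)=O)cc1`. In it C5-N9 is drawn as a triple bond, and C5 still bears its methyl group. N9 now bears a formal positive charge, and N3 bears a formal negative charge beside its aryl group.

The geometries come from B3LYP-D3(BJ)/def2-SVP; the barriers, electronic energies in the gas phase, count from the minimum at the reactant end of the path. -3.4 kcal/mol: by so much this step's barrier moves from B3LYP-D3(BJ)/def2-SVP, 38.9 kcal/mol, to B3LYP-D3(BJ)/def2-TZVP, 35.5 kcal/mol. The class's own record, 40 steps computed alike: a median move of -3.4 kcal/mol, eight of ten from -3.6 kcal/mol to -3.3 kcal/mol: this step lies inside that span. A next step of this class computed alike: its barrier at B3LYP-D3(BJ)/def2-SVP plus the class's median, give or take 0.2 kcal/mol, is what to expect at B3LYP-D3(BJ)/def2-TZVP: it held in eight of ten or more of these steps. For this step the sum is 35.5 kcal/mol and the barrier at B3LYP-D3(BJ)/def2-TZVP 35.5 kcal/mol: 0.0 kcal/mol apart, within the allowance.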